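The forecaster's first thought on seeing the two structures was of a ring closure in one event. It reasoned that two sigma bonds would be made at once. I want to follow that reasoning before I look at any number.

What do the drawings give me? Partner A is `[CH2:7]=[N+:5](C)[N-:8]C(C)=O`, which bears N5, C7 and N8, and partner B is `[CH2:9]=[CH:6]C=O`, which bears C6 and C9. The whole change, with labels, is `CC(=O)[N-:8][N+:5](C)=[CH2:7].O=C[CH:6]=[CH2:9]>>CC(=O)[N:8]1[N:5](C)[CH2:7][C@H:6](C=O)[CH2:9]1`. In partner A, N8 is drawn with a negative formal charge and N5 with a positive one. N8 bears an acetyl group and N5 bears a methyl group. C7 is a methylene end, drawn doubly bonded to N5. In partner B, C9 is the methylene end of the alkene, and C6 carries the aldehyde group. The product is `CC(=O)[N:8]1[CH2:9][C@@H:6](C=O)[CH2:7][N:5]1C`, a ring of five atoms. So I commit to the bond list. C7-C6 forms. N8-C9 forms. C7-N5 drops to a single bond. C6-C9 drops to a single bond. The transition state I am asked about is the exo one, with the aldehyde carbonyl group s-trans to the C6-C9 double bond.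

Now the forecaster's chain. The forecaster reasoned that the acetyl group should spread the negative charge of N8 into its carbonyl group. It reasoned that this would temper how readily that end attacks. The forecaster thought the aldehyde group would make C9 the electrophilic end of the alkene. It expected the nitrogen end to pair with that carbon. From this the forecaster inferred that N8-C9 should be the shorter contact at the saddle point, and that C7-C6 should be the longer one. It expected the difference between them to stay limited, since the acetyl group would damp one side and the alkene would be only mildly polarised.

On the barrier, the forecaster argued that the electronic cost should be low for two small molecules. It expected that bringing two molecules together would add an entropic penalty on top. On the position of the saddle point, the forecaster judged that its distances would lie about midway between contact and finished bonds. It concluded that the transition state should be central.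

That is the whole forecast. Now I go to the calculation, one question at a time.

How long is the carbon-carbon contact? The optimised saddle point has C7-C6 measuring 2.41 Å at the transition state. On that distance, the forecast of 2.30 Å for C7-C6 was 0.11 Å too short, which counts as a hit. For scale, the finished ring shows C7-C6 measuring 1.56 Å at the product end of the path.

Next question, the nitrogen end. Here I find N8-C9 measuring 2.11 Å at the transition state. The forecast of 2.15 Å for N8-C9 was 0.04 Å too long, which counts as a hit. In the finished ring the same pair is N8-C9 measuring 1.47 Å at the product end of the path.

Lengths are one view. I also want the bond orders, and I need to fix what the words mean: the charges are IAO charges and the bond orders are of Wiberg's kind, in the IAO basis, at B3LYP-D3(BJ)/def2-SVP. With that settled, the bond order of C7-C6 at the transition state, 0.25, is smaller than that of N8-C9, 0.37. The two bonds that were drawn double appear as C7-N5 with a bond order of 1.48 at the transition state and C6-C9 with a bond order of 1.50.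

Does charge move between the partners? In the calculation, partner A has given up 0.14 e of charge at the transition state. The orbital energies go along with this question: the gap from the HOMO of partner A to the LUMO of partner B at B3LYP-D3(BJ)/def2-SVP, 4.1 eV, is smaller than the gap from the HOMO of partner B to the LUMO of partner A at B3LYP-D3(BJ)/def2-SVP, 5.4 eV.

How far has the bond making come? On average the two forming bonds stand at 31% of their change in bond order at the transition state. Where the saddle point lies on the path is then said plainly: the blind forecast that the transition state would be central does not hold: the saddle point is early.

Now energies. I fix the convention once: barriers are counted from the separated molecules; unless something else is named they are given in free energy (low modes after Grimme, 1 M), in the gas phase, at ωB97M-V/def2-TZVP//B3LYP-D3(BJ)/def2-SVP. Where does the path end? The ring closure comes with a -30.7 kcal/mol reaction energy in free energy (low modes after Grimme, 1 M) between the separate, relaxed molecules of the two sides at ωB97M-V/def2-TZVP//B3LYP-D3(BJ)/def2-SVP in the gas phase. Does a surrounding medium matter to the climb? For one polar model, going from the gas phase to the SMD (solvation model based on density) continuum model of acetonitrile at B3LYP-D3(BJ)/def2-SVP, in electronic energy, moves the barrier, counted from the separated molecules, by 0.2 kcal/mol, which counts as about the same.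

Last question, how high is the climb itself? The computed answer is a 19.3 kcal/mol barrier in free energy (low modes after Grimme, 1 M) above the separated molecules at ωB97M-V/def2-TZVP//B3LYP-D3(BJ)/def2-SVP in the gas phase. Set against this number, the blind forecast of 23.0 kcal/mol for the barrier in free energy (low modes after Grimme, 1 M) above the separated molecules at ωB97M-V/def2-TZVP//B3LYP-D3(BJ)/def2-SVP in the gas phase was 3.7 kcal/mol too high.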